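`COC(OC)/[N:1]=[CH:6]/[CH:5]=[CH:4]\[O:7][SiH:3](C)C>>COC(OC)[N:1](/[CH:6]=[CH:5]\[CH:4]=[O:7])[SiH:3](C)C`

`C[SiH:3](C)[O:7]/[CH:4]=[CH:5]\[CH:6]=[N:1]\C1CC1>>C[SiH:3](C)[N:1](C1CC1)/[CH:6]=[CH:5]\[CH:4]=[O:7]`

As drawn, from left to right, either reaction is a 1,5-shift of a silyl group from oxygen to nitrogen.

The single change between the two structures is the group on N1. In the dimethoxymethyl member that group is a single carbon bearing one hydrogen and two methoxy groups; in the cyclopropyl member it is a ring of three carbons, attached through one of them. The remainder of the molecule is common to both members. Each reactant is an open chain of five heavy atoms: an imine with its double bond between N1 and C6, then C5 and C4 joined by a carbon-carbon double bond, and O7 on C4. O7 carries the silyl group, whose Si3 bears one hydrogen and two methyl groups. In both reactions a bond forms between N1 and Si3, and the O7-Si3 bond breaks. As drawn, C6-C5 rises to a double bond and C4-O7 rises to a double bond, while N1-C6 drops to a single bond and C5-C4 drops to a single bond. The varied group is bonded directly to N1, an atom that gains a bond in the reaction. Each product is an enamine carrying an aldehyde: N1 bears the varied group, the silyl group and C6, and C4 with O7 forms the aldehyde at the far end of the chain.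

Each structure is the one optimised at B3LYP-D3(BJ)/def2-SVP, whatever the level of its energy; every barrier below is an electronic energy in the gas phase; at 1.0 kcal/mol or less a gap counts as too close to call; either member's barrier starts from the reactant at its lowest located minimum. The barriers at M06-2X/def2-TZVP are 6.5 kcal/mol for the dimethoxymethyl member and 9.7 kcal/mol for the cyclopropyl member: the dimethoxymethyl member has the lower one, by 3.2 kcal/mol. At ωB97M-V/def2-TZVP the barrier is 5.2 kcal/mol for the dimethoxymethyl member and 8.0 kcal/mol for the cyclopropyl member; the gap is 2.8 kcal/mol, and the lower barrier is the dimethoxymethyl member's. The change from M06-2X/def2-TZVP to ωB97M-V/def2-TZVP moves the dimethoxymethyl member's barrier by -1.3 kcal/mol and the cyclopropyl member's by -1.7 kcal/mol; the gap, the cyclopropyl member's barrier less the dimethoxymethyl member's, goes from +3.2 kcal/mol to +2.8 kcal/mol: a move of 0.4 kcal/mol. Over 72 counted pairs, made of 62 reactions of this class, a gap moves by 0.4 kcal/mol in the median where a barrier moves by 1.3 kcal/mol (sizes alone), and by 0.7 kcal/mol or less in eight pairs of ten; where the gap is called at M06-2X/def2-TZVP, in 51 pairs, the order holds at ωB97M-V/def2-TZVP in 50, turns in none and is too close to call in 1; the count holds this pair too. As for a further pair of this class, carry the gap over from M06-2X/def2-TZVP to ωB97M-V/def2-TZVP unchanged and allow 0.7 kcal/mol, which covers eight cases of ten; the barriers themselves move at least twice as far: 1.3 kcal/mol in the median against 0.4 kcal/mol; these numbers are on the change of level alone, not on how true either level is. The gap of this pair moves by 0.4 kcal/mol, which lies within the 0.7 kcal/mol of eight in ten; the dimethoxymethyl member has the lower barrier at M06-2X/def2-TZVP and at ωB97M-V/def2-TZVP alike: the order holds.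

How often such an estimate holds was counted on some computed cases of the class; for further cases it may hold less often.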